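In `COC(=O)c1cc[c:4]([O:8]/[CH:3]=[N:5]/C)nc1>>COC(=O)c1cc[c:4]([N:5](C)[CH:3]=[O:8])nc1`, the bond to be made is C4-N5 and the bond to be broken is C4-O8.

The step drawn here, read from left to right, is a Chapman rearrangement.

What is the reactant? It is one neutral molecule built on a six-membered pyridine ring. C4 is a ring carbon bonded directly to the ring nitrogen, and it carries O8 as its substituent. Across the ring from C4, in the para position, stands a methyl ester group.

What joins O8 to N5? A single carbon does. O8 is bonded to C3, C3 bears one hydrogen, and C3 is joined to N5 by a double bond. N5 carries a methyl group and has no bond to the ring. The chain from the ring therefore runs C4, O8, C3, N5, and its far end is the nitrogen.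

What happens at C4? This ring carbon exchanges one substituent atom for another: O8 is lost from it and N5 takes its place. C4 keeps its two ring neighbours. No atom enters or leaves, so reactant and product are isomers.

What happens inside the chain? O8-C3 rises to a double bond, and C3-N5 drops to a single bond. C3 stays bonded to O8 and to N5 and keeps its hydrogen. The methyl group on N5, the ester group and the ring nitrogen take no part in the bonds that change.

What is new in the product? The pyridine ring now carries a nitrogen substituent at C4: N5 bears C4, its methyl group and C3, and C3 is a carbonyl carbon with its hydrogen, so the new group is a formamide.

B3LYP-D3(BJ)/def2-SVP for energies, geometries and harmonic frequencies alike, an ideal gas at 298.15 K and 1 atm; in this class one molecule passes through the saddle point, and barriers count from the reactant at its lowest located minimum.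

Added here are the changes in zero-point energy and thermal enthalpy and the entropy term, which is minus the temperature times the change in entropy.

This reaction's barrier: 37.4 kcal/mol in electronic energy, 36.4 kcal/mol in free energy; the correction is -1.0 kcal/mol.

127 reactions counted for the class: a median correction of -1.0 kcal/mol, four in five between -1.7 kcal/mol and -0.5 kcal/mol; here it lies inside that range.

A margin of 0.7 kcal/mol around the electronic barrier less 1.0 kcal/mol took in at least four in five of these reactions: keep it for a further reaction.

For this reaction the median correction gives 36.4 kcal/mol, the computed barrier 36.4 kcal/mol: a gap of 0.0 kcal/mol, inside the margin.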